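`Clc1ccc(/[CH:2]=[S+:7]/[O-:3])cc1.c1coc([C:5]#[CH:9])n1>>Clc1ccc([C@H:2]2[S:7][O:3][C:5](c3ncco3)=[CH:9]2)cc1`

`CC(C)/[CH:2]=[S+:7]/[O-:3].c1coc([C:5]#[CH:9])n1>>CC(C)[C@H:2]1[S:7][O:3][C:5](c2ncco2)=[CH:9]1`

Each of the two reactions drawn here, read from left to right, is a 1,3-dipolar cycloaddition of a sulfine (a thiocarbonyl oxide) to an alkyne.

A single group separates the 4-chlorophenyl member from the isopropyl member: the substituent on C2 of the sulfine. In the 4-chlorophenyl member, C2 bears a benzene ring with chlorine para to the point of attachment; in the isopropyl member, it bears the central carbon of a three-carbon branch with two methyl groups. This group sits directly on C2, a reacting atom. Beyond that group, C2 holds one hydrogen and a double bond to S7 in both sulfines. S7 is drawn with a formal positive charge and is bonded to O3, which is drawn with a formal negative charge, so C2, S7 and O3 make up the dipole. The alkyne partner is identical in both members: C5 and C9 are joined by a triple bond, C9 bears hydrogen, and C5 bears an oxazole ring, attached through the ring carbon between its oxygen and its nitrogen. Two bonds form in both reactions, C2-C9 and O3-C5, and none is drawn as breaking. C2-S7 drops to a single bond, and C9-C5 drops to a double bond. Each product is a five-membered ring of C2, S7, O3, C5 and C9 with no formal charges. The ring keeps the oxazole on C5 and the varied group on C2, now a stereocentre that also carries hydrogen, S7 and C9.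

For either member a barrier is the height above the separated molecules; the barriers are given in electronic energy, in the gas phase; a gap is called only where it is larger than 1.0 kcal/mol; the geometries come from B3LYP-D3(BJ)/def2-SVP for both levels.

For the 4-chlorophenyl member the barrier at M06-2X/def2-TZVP is 19.2 kcal/mol, for the isopropyl member it is 20.4 kcal/mol; the 4-chlorophenyl member's is the lower by 1.2 kcal/mol.

The barriers at ωB97M-V/def2-TZVP are 18.4 kcal/mol for the 4-chlorophenyl member and 20.8 kcal/mol for the isopropyl member: the 4-chlorophenyl member has the lower barrier, by 2.4 kcal/mol.

Between M06-2X/def2-TZVP and ωB97M-V/def2-TZVP the two barriers move by -0.8 kcal/mol (the 4-chlorophenyl member) and +0.4 kcal/mol (the isopropyl member): the gap (the isopropyl member's barrier less the 4-chlorophenyl member's) goes from +1.2 kcal/mol to +2.4 kcal/mol and so moves by 1.2 kcal/mol.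

Across 566 counted pairs of 461 reactions in this class, the same change of level moves a barrier by 0.6 kcal/mol in the median and a pair's gap by 0.2 kcal/mol, sizes without sign; eight of ten gaps move by 0.5 kcal/mol or less; among the 259 pairs with a called gap at M06-2X/def2-TZVP the order is the same at ωB97M-V/def2-TZVP for 251, the other way round for none and too close to call for 8; this pair is among those counted.

If a further pair of this class is in question, carry the gap over from M06-2X/def2-TZVP to ωB97M-V/def2-TZVP unchanged and allow 0.5 kcal/mol, which covers eight cases of ten; against a gap's 0.2 kcal/mol, a barrier's own median move is 0.6 kcal/mol: twice as much or more; these numbers leave aside how near either level comes to the truth.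

With 1.2 kcal/mol, the move of this pair's gap lies beyond the allowance of 0.5 kcal/mol; the order of the two holds, with the 4-chlorophenyl member the lower at M06-2X/def2-TZVP as at ωB97M-V/def2-TZVP.

How often such an estimate holds was counted on some computed cases of the class; for further cases it may hold less often.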